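`O=[C:9]=[CH:3]F.C1CC([CH:8]=[O:5])C1`

Two new bonds have to be made: C3-C8 forms and C9-O5 forms. Two existing bonds change as well: C3-C9 drops to a single bond and C8-O5 drops to a single bond. The whole change, with the reacting atoms labelled, is `O=[C:9]=[CH:3]F.C1CC([CH:8]=[O:5])C1>>O=[C:9]1[C@H:3](F)[C@H:8](C2CCC2)[O:5]1`.

One starting material is fluoroketene, `O=[C:9]=[CH:3]F`. It is an unbranched chain: an oxygen doubly bonded to C9, C9 doubly bonded to C3, and C3 carrying one fluorine and one hydrogen. The other starting material is cyclobutanecarbaldehyde, `C1CC([CH:8]=[O:5])C1`. Its formyl carbon, C8, carries one hydrogen, is doubly bonded to O5, and is attached directly to a carbon of a cyclobutane ring. That ring is saturated and carries no other substituent.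

The product is a beta-lactone, `O=[C:9]1[C@H:3](F)[C@H:8](C2CCC2)[O:5]1`. Its core is a four-membered ring of three carbons and one oxygen. Going round it, the ring runs from C9 to C3, on to C8, on to O5 and back to C9. C9 keeps the oxygen it had in the ketene, now as the lactone carbonyl. The fluorine stays on C3, along with its hydrogen, and C3 is now a ring carbon next to that carbonyl. The cyclobutane ring stays on C8, along with the former aldehyde hydrogen, and C8 now sits between C3 and O5. O5 was bonded to C8 alone in the aldehyde; in the product it has two ring neighbours, C8 and C9. The fluorine and the cyclobutane ring thus end up on neighbouring ring carbons. C3 and C8 are both stereocentres in the product, and the drawn structure gives each a defined configuration.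

A card of this reaction's class is counted over 36 reactions that we have computed ourselves, each with a path that joins its two ends; each is, as drawn, a [2+2] cycloaddition of a ketene with a carbonyl compound to a beta-lactone; all of them pair a monosubstituted ketene with an aliphatic aldehyde, and vary in the group on the ketene's end carbon and in the group that bears the formyl group. Energies are electronic energies at ωB97M-V/def2-TZVP//B3LYP-D3(BJ)/def2-SVP in the gas phase; a barrier counts from the separated molecules. Eight of ten barriers of the card lie between 11.7 kcal/mol and 22.3 kcal/mol; the median is 17.1 kcal/mol. How far such an estimate carries, the members show: left out in turn and given the median of the others, they are missed by 3.3 kcal/mol on the mean; for 44% of them the estimate lies within two kcal/mol. For this reaction the estimate, the median of the other members, is 17.0 kcal/mol. Calculated, the barrier is 17.8 kcal/mol. This barrier lies inside the span in which eight of ten of the card's barriers lie. At 0.8 kcal/mol too low, the estimate's miss is smaller than the card's mean error of 3.3 kcal/mol. At the saddle point, C3-C8: between 2.17 Å and 2.48 Å in eight of ten of the card's reactions, 2.29 Å by the card's estimate, 2.48 Å in the calculation; C9-O5: between 1.66 Å and 1.99 Å in eight of ten of the card's reactions, 1.88 Å by the card's estimate, 1.55 Å in the calculation. As judged by how far its bonds have changed, the saddle point is central.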